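Notes on this step, from the reactant end: two partners, every bond still as drawn on the left of the arrow. The whole step as drawn is `C[C:7]#[N+:2][CH2-:6].C[C:1]#[C:5]C1CCCC1>>C[C:7]1=[N:2][CH2:6][C:1](C)=[C:5]1C1CCCC1`. The step drawn here, read from left to right, is a 1,3-dipolar cycloaddition of a nitrile ylide to an alkyne.

Go through the left partner atom by atom. A methyl group is attached to C7, and C7 has a triple bond to N2. N2 bears the formal plus charge and is bound to C6, a methylene end with the formal minus charge. Now the right partner. C1 carries a methyl group, C5 carries a cyclopentyl ring, and C1 and C5 share a triple bond.

Two bonds form: C7-C5 and C6-C1. Each end of the chain of C7, N2 and C6 thus gets attached to one carbon of the triple bond. The product as drawn holds a new five-membered ring beside the cyclopentyl ring. In that new ring, C5 stands between C7 and C1, and each of those two neighbours carries a methyl group. C6 stays a methylene and now links N2 to C1. C5-C1 and C7-N2 are each triple on the left of the arrow and double on the right. The formal charges of the left side are gone on the right.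

Two conventions to keep straight for these notes. Barriers are counted from the complex of the two partners; unless something else is named they are given in electronic energy, in the gas phase, at B3LYP-D3(BJ)/def2-SVP. The charges are IAO charges and the bond orders are of Wiberg's kind, in the IAO basis.

Start with the distances between C7 and C5 and between C6 and C1. 25% into the stretch of the path in which the bonds change, the electronic energy at B3LYP-D3(BJ)/def2-SVP in the gas phase stands at 12.8 kcal/mol above the complex of the two partners; C7-C5 is 2.47 Å long (bond order 0.17), C6-C1 is 2.57 Å long (0.17).

Where does the transition state lie? The transition state lies at 29% of the stretch of the path in which the bonds change.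

How high is it? The climb comes out as a 12.9 kcal/mol barrier in electronic energy above the complex of the two partners at B3LYP-D3(BJ)/def2-SVP in the gas phase. Beside it stands a 14.2 kcal/mol barrier in electronic energy above the complex of the two partners at ωB97M-V/def2-TZVP//B3LYP-D3(BJ)/def2-SVP in the gas phase.

How far have the two forming bonds come at that saddle point? The two forming bonds have made 19% of their change in bond order at the transition state, on average: by that measure (under 40% early, over 60% late) it is early; where it lies on the way, in per cent of the stretch, is another measure.

The path has a single stage.

Now the same two atom pairs again, C7 with C5 and C6 with C1. 98% into the stretch of the path in which the bonds change, the electronic energy at B3LYP-D3(BJ)/def2-SVP in the gas phase stands at 61.4 kcal/mol below the complex of the two partners; C7-C5 is 1.68 Å long (bond order 0.96), C6-C1 is 1.56 Å long (0.98). At 98% of that stretch the path is not yet at its end: the energy there lies 22.7 kcal/mol above the minimum at the product end of the path. The calculation gives a reaction energy of -84.1 kcal/mol in electronic energy between the minima at the two ends of the path at B3LYP-D3(BJ)/def2-SVP in the gas phase.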